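`C=[CH:4][CH:8](N)[CH2:1][OH:7]`

Look at what you have on the board. C8 carries the amino group and stands between two carbons: C4, the inner carbon of a vinyl group, and C1, a methylene carbon that bears the hydroxyl oxygen O7. Here is the reaction as drawn: `C=[CH:4][CH:8](N)[CH2:1][OH:7]>>N[CH:8]=[CH2:1].C=[CH:4][OH:7]`. What can you read off it? O7 leaves C1 and ends on C4, and the chain splits into two fragments. C4-O7 forms, C1-O7 breaks, C8-C4 breaks, and C8-C1 rises to a double bond. The amino group stays on C8 throughout. Four atoms take part, O7, C1, C8 and C4, and at the transition state the reacting atoms form a ring of four atoms.

What should happen, then? The forecaster reasoned that a four-centre shift of oxygen would be electronically disfavoured, and that the barrier should stand above those of ordinary concerted rearrangements. The forecaster argued that the amino group on C8 would assist the departure of oxygen from C1. It expected C1-O7 to stretch first, and C4-O7 should then close as C8-C4 gives way. The forecaster concluded that the transition state should be late, and that the path would run in two stages.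

Now walk the path from the reactant end. What follows is electronic energy at B3LYP-D3(BJ)/def2-SVP in the gas phase wherever nothing else is named, with each barrier counted from the minimum at the reactant end of the path. The bond orders are of Wiberg's kind, in the IAO basis. Fix your eye on O7 with its two carbons, C4 and C1, and on C8-C4: at 26% of the stretch of the path in which the bonds change the electronic energy at B3LYP-D3(BJ)/def2-SVP in the gas phase is 70.9 kcal/mol above the minimum at the reactant end of the path, with C4-O7 at 1.74 Å (bond order 0.36), C8-C4 at 1.61 Å (0.89), C1-O7 at 1.71 Å (0.79).

Where does the transition state lie? The transition state comes at 43% of the stretch of the path in which the bonds change. As for that position, the blind forecast that the transition state would be late does not hold: the three forming and breaking bonds have made 46% of their change in bond order at the transition state, on average: by that measure (under 40% early, over 60% late) it is central; where it lies on the way, in per cent of the stretch, is another measure.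

How high does the saddle point stand? It carries an 89.8 kcal/mol barrier in electronic energy above the minimum at the reactant end of the path at ωB97M-V/def2-TZVP//B3LYP-D3(BJ)/def2-SVP in the gas phase. Beside it stands an 84.4 kcal/mol barrier in electronic energy above the minimum at the reactant end of the path at B3LYP-D3(BJ)/def2-SVP in the gas phase. The blind forecast of 68.0 kcal/mol for the barrier in electronic energy above the minimum at the reactant end of the path at B3LYP-D3(BJ)/def2-SVP in the gas phase came out 16.4 kcal/mol too low.

Do the bonds change together or one after the other? Along the path C8-C4 lags behind C4-O7, and along the path C8-C4 lags behind C1-O7. Now the pair at O7. The blind forecast that C1-O7 would change before C4-O7 along the path has the early bond orders leaning against it: they put C4-O7 ahead at that point, though its lead is not enough on every measure for a firm call. The forecast that the path would run in two stages does not hold: the path runs in one stage.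

Turn to C8-C4 and the two bonds at O7 once more: at 74% of the stretch of the path in which the bonds change the electronic energy at B3LYP-D3(BJ)/def2-SVP in the gas phase is 63.7 kcal/mol above the minimum at the reactant end of the path, with C4-O7 at 1.43 Å (bond order 0.94), C8-C4 at 1.97 Å (0.31), C1-O7 at 2.17 Å (0.09). At 74% of that stretch the path is not yet at its end: the energy there lies 55.3 kcal/mol above the minimum at the product end of the path. The calculation gives a reaction energy of 8.4 kcal/mol in electronic energy between the minima at the two ends of the path at B3LYP-D3(BJ)/def2-SVP in the gas phase.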